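Of the bonds to be made and broken in `[CH:5]#[N+:9][NH-:1].CS(=O)(=O)[C:8](C)=[CH2:4]>>CS(=O)(=O)[C@@:8]1(C)[CH:5]=[N:9][NH:1][CH2:4]1`, C5-C8 and N1-C4 are new, and none is lost outright. As drawn, from left to right, this step is a 1,3-dipolar cycloaddition of a nitrile imine to an alkene.

What are the two molecules on the left? One is a chain of three atoms, C5, N9 and N1. C5 carries one hydrogen and a triple bond to N9, which bears the formal plus charge; N1 carries one hydrogen and the formal minus charge. The other is an alkene. C4 is its methylene end, double-bonded to C8, and C8 carries a methyl group and a methylsulfonyl group, attached through sulfur.

What stands on the right? One neutral molecule with a ring of five atoms, in the order C8, C5, N9, N1, C4. C5-N9, triple on the left, is drawn double here. C8-C4 drops to a single bond. The formal charges on N9 and N1 are gone.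

What does the drawing show at C8? Its four neighbours are C5, C4, the methyl carbon and sulfur, all different, and the product is drawn with one configuration at this centre.

The comparison is of electronic energies in the gas phase; only the level of the energy changes: the geometries are those of B3LYP-D3(BJ)/def2-SVP; each reaction energy is taken between the separate, relaxed molecules of the two sides.

For this step the calculation gives a reaction energy of -66.3 kcal/mol at M06-2X/def2-TZVP and of -69.2 kcal/mol at ωB97M-V/def2-TZVP: the reaction energy shifts by -2.9 kcal/mol.

In this class, with 323 steps counted, the median shift is -3.4 kcal/mol and eight of ten fall between -4.1 kcal/mol and -2.9 kcal/mol; this step is among those counted and lies at the upper end of that span.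

With a further step of this class in hand, its reaction energy at M06-2X/def2-TZVP less 3.4 kcal/mol stands for the one at ωB97M-V/def2-TZVP; the margin is 0.7 kcal/mol, as far as that span reaches from the median; it is the shift's spread that the margin measures: how near either level comes to the true value is another matter.

Worked on this step, -66.3 kcal/mol less 3.4 kcal/mol makes -69.7 kcal/mol, against -69.2 kcal/mol at ωB97M-V/def2-TZVP, a gap of 0.5 kcal/mol, inside the margin.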